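On seeing the structures, the forecaster thought of an oxygen shifting from one carbon to another. The reactant `C[c:7]1o[o:1][c:2](=[O:5])[c:8]1O` is a five-membered ring that holds a peroxide link, and the product `C[C:7]1([C:8](O)=[C:2]=[O:5])O[O:1]1` carries a three-membered ring with two oxygens on C7. Read from the drawings, C2-O1 breaks and C7-O1 forms, while C8 keeps its hydroxyl group and its link to C7.

The forecaster reasoned that the hydroxyl-bearing C8 would help C2 let go of O1, since C2 could slide toward the cumulated arrangement of the product. It reasoned that the methyl group on C7 should steady positive character there, but that neither group could pay for the small ring. The forecaster judged the product costly, so the saddle point should look like the product. The breaking bond was expected to be stretched a good way, and the forming bond was expected to be shorter than the breaking one yet still longer than in the finished ring. The forecaster argued that the small ring would only close once O1 had let go of C2. For the barrier, the forecaster pictured the cost of cleaving an ester-type carbon-oxygen bond in a peroxide ring.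

What has to be known to test this? To begin with, where the atoms stand at the saddle point, whose reacting atoms form a ring of four. How close has O1 come to C7? The optimised structure has C7-O1 measuring 1.81 Å at the transition state, against C7-O1 measuring 1.39 Å at the product end of the path. The blind forecast of 1.85 Å for C7-O1 at the transition state was 0.04 Å too long, which counts as a hit.

And how much has the old bond stretched? It begins with C2-O1 measuring 1.39 Å at the reactant end of the path, and the saddle point shows C2-O1 measuring 2.11 Å at the transition state. On this second distance, the forecast of 2.00 Å for C2-O1 was 0.11 Å too short, which counts as a hit.

Distances alone do not say how much bonding is left. A measure is needed, and its meaning has to be fixed: by bond order is meant the Wiberg bond order in the IAO basis, by charge the IAO charge, at B3LYP-D3(BJ)/def2-SVP. By that measure the calculation finds a bond order of 0.41 for C7-O1 at the transition state and a bond order of 0.27 for C2-O1. What do these amount to as shares of the whole change? C7-O1 has covered 41% of the way to its product bond order, and C2-O1 has covered 73% of the way to its product bond order. The bonds that only change their order can be asked too: the saddle point has a bond order of 1.39 for C2-C8 and a bond order of 1.18 for C8-C7.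

Does charge move while this happens? The migrating oxygen goes from O1 with a charge of -0.15 e at the reactant end of the path to O1 with a charge of -0.33 e at the transition state. The carbon that receives it goes from C7 with a charge of 0.19 e at the reactant end of the path to C7 with a charge of 0.41 e at the transition state.

Where, then, does the saddle point lie between the two ends? The two forming and breaking bonds have made 57% of their change in bond order on average. Regarding its place on the path, the blind forecast that the transition state would be late does not hold: the transition state is central.

That leaves the height, and a height means nothing until its convention is stated: barriers are counted from the minimum at the reactant end of the path; unless something else is named they are given in electronic energy, in the gas phase, at ωB97M-V/def2-TZVP//B3LYP-D3(BJ)/def2-SVP. The far end of the path comes with a reaction energy of 48.3 kcal/mol in electronic energy between the minima at the two ends of the path at ωB97M-V/def2-TZVP//B3LYP-D3(BJ)/def2-SVP in the gas phase. The climb itself comes out as a barrier of 75.5 kcal/mol in electronic energy above the minimum at the reactant end of the path at ωB97M-V/def2-TZVP//B3LYP-D3(BJ)/def2-SVP in the gas phase. The blind forecast of 34.0 kcal/mol for the barrier in electronic energy above the minimum at the reactant end of the path at ωB97M-V/def2-TZVP//B3LYP-D3(BJ)/def2-SVP in the gas phase was 41.5 kcal/mol too low.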